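A: What did the forecaster have in hand? The drawn structures, the list of bonds that change, the level and the medium. No geometry of the saddle point, no energy, no bond order.

B: Then read me the structures.

A: The reactant is `C[N:7](C)[CH2:3][NH:9][CH3:4]`. The methylene carbon C3 sits between two nitrogens, N7 with its two methyl groups and N9 with one hydrogen and the methyl carbon C4. The products are `[NH:9]=[CH2:3]` and `C[N:7](C)[CH3:4]`. C4-N7 forms, C4-N9 breaks and N7-C3 breaks. C3-N9 rises to a double bond. The reacting atoms C4, N9, C3 and N7 make a ring of four atoms at the transition state.

B: What did the forecaster make of that ring?

A: The forecaster pictured the methyl carbon bonded to both nitrogens at once in a flattened arrangement. It reasoned that a methyl carbon should bridge poorly. It argued that the angle at this carbon would be unlike the linear one that a displacement prefers, since attacking and leaving nitrogen are only two atoms apart. The forecaster reasoned that this mismatch would come on top of breaking two strong single bonds, and that the barrier should therefore be very high.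

B: And the geometry?

A: The forecaster expected the methyl carbon roughly between the two nitrogens, with its bond to the leaving nitrogen stretched. It thought that the bond from the tertiary nitrogen to the methylene carbon would be breaking to a similar degree, since the growing imine double bond should pull electron density toward that carbon. The forecaster assumed that the bond changes would be synchronous, and it concluded that the transition state should be central.

B: Now the saddle point. Where do the three bonds stand?

A: The calculation gives C4-N7 at 2.05 Å and C4-N9 at 2.29 Å and N7-C3 at 1.51 Å at the transition state.

B: Before any bond order, what do the terms mean here?

A: A word on definitions: the charges are IAO charges and the bond orders are of Wiberg's kind, in the IAO basis, at B3LYP-D3(BJ)/def2-SVP on the data set's geometries. With that, the calculation gives C4-N7 with a bond order of 0.45 at the transition state and C4-N9 with a bond order of 0.47. The third bond looks different: the bond order of N7-C3 at the transition state, 0.87, is larger than that of C4-N9, 0.47.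

B: And as shares of each bond's change?

A: On the methyl carbon's two bonds: C4-N7 has made 44% of its change in bond order at the transition state, and C4-N9 has made 54% of its change in bond order. On the bond to the methylene carbon: N7-C3 has made 11% of its change in bond order. At the transition state, N7-C3 is less advanced than C4-N7. The bond changes are thus less synchronous than the forecaster assumed, with N7-C3 lagging behind C4-N9 instead of breaking to a similar degree. Over the set, the three forming and breaking bonds have made 36% of their change in bond order on average at the transition state.

B: What about the growing double bond, and the charges?

A: The calculation gives C3-N9 with a bond order of 1.16. The charges come out as -0.63 e on N9 and -0.10 e on N7.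

B: Then the energies. Under which convention?

A: The convention is this: unless something else is named, an energy here is an electronic energy at B3LYP-D3/TZVP in the gas phase, and a barrier is counted from the reactant as the data set optimised it on its own. The energies are the RGD1 data set's own, at B3LYP-D3/TZVP; the set assigned the saddle point to this reaction with a trained classifier and reports no path followed from it at a DFT level; bond orders and charges are ours, at B3LYP-D3(BJ)/def2-SVP on the data set's geometries.

B: How high is the saddle point?

A: The calculation gives a barrier in electronic energy at B3LYP-D3/TZVP in the gas phase (above the reactant as the data set optimised it on its own) that comes to 82.6 kcal/mol.

B: And the two sides against each other?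

A: The calculation gives a reaction energy of 16.4 kcal/mol in electronic energy at B3LYP-D3/TZVP in the gas phase (between the molecules of the two sides, each as the data set optimised it on its own). For the way back it gives a reverse barrier of 66.2 kcal/mol in electronic energy at B3LYP-D3/TZVP in the gas phase (above the separate products, each as the data set optimised it on its own).

B: Item by item, then. The barrier.

A: On the barrier: the blind forecast of 55.0 kcal/mol for the barrier in electronic energy at B3LYP-D3/TZVP in the gas phase (above the reactant as the data set optimised it on its own) came out 27.6 kcal/mol too low.

B: The bond from the methyl carbon to the leaving nitrogen.

A: On C4-N9: the blind forecast of 2.05 Å for C4-N9 at the transition state came out 0.24 Å too short.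

B: The bond to the methylene carbon.

A: On N7-C3: the forecast of 1.95 Å for N7-C3 came out 0.44 Å too long.

B: And the position of the transition state.

A: On the position: the blind forecast that the transition state would be central does not hold: the transition state is early.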